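Let us begin with the first look at the two structures on the board: `Clc1ccc([NH2:4])cc1.CC=[C:6]=[O:2]>>C/C=[C:6](/[NH2+:4]c1ccc(Cl)cc1)[O-:2]`. As drawn, from left to right, this step is a binding step of an addition of a nitrogen nucleophile to a heterocumulene (the nitrogen binds to the middle carbon and the zwitterion forms). Partner A is `[NH2:4]c1ccc(Cl)cc1`, which bears N4, and partner B is `CC=[C:6]=[O:2]`, which bears O2 and C6. In partner A the nitrogen N4 stands on a benzene ring, para to the chlorine. In partner B the carbon C6 carries a double bond to O2 and a second double bond to the carbon that bears the methyl group. The drawn product has a positive charge on N4 and a negative charge on O2. N4-C6 forms, and C6-O2 drops to a single bond.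

Now we follow the forecaster's thinking from those drawings. The forecaster reasoned that the aryl ring would spread out the lone pair on N4 and make the amine a sluggish nucleophile. It reasoned that the chlorine should pull density away inductively and weaken the nucleophile a little further. The forecaster expected the methyl group on partner B to donate density and raise the barrier a little. The forecaster argued that C6 should still be very electrophilic because O2 would readily accept the charge. The forecaster concluded that the N4-C6 bond should be only partly formed at the transition state, and it inferred a definite figure for the barrier. The forecaster reasoned that the transition state should sit near the middle of the coordinate because the product would be only weakly bound and the step would not be strongly downhill. It expected the forming bond to be somewhat longer than a finished carbon-nitrogen single bond and well within bonding distance.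

We turn to the calculation, and we begin with the frontier orbitals of the two separate molecules. Partner A brings the HOMO of partner A at -5.9 eV at B3LYP-D3(BJ)/ma-def2-SVP (with p functions on hydrogen) and the LUMO of partner A at -0.7 eV at B3LYP-D3(BJ)/ma-def2-SVP (with p functions on hydrogen). Partner B brings the HOMO of partner B at -6.4 eV at B3LYP-D3(BJ)/ma-def2-SVP (with p functions on hydrogen) and the LUMO of partner B at -1.3 eV at B3LYP-D3(BJ)/ma-def2-SVP (with p functions on hydrogen). The gap from the HOMO of partner A to the LUMO of partner B at B3LYP-D3(BJ)/ma-def2-SVP (with p functions on hydrogen), 4.6 eV, is smaller than the gap from the HOMO of partner B to the LUMO of partner A at B3LYP-D3(BJ)/ma-def2-SVP (with p functions on hydrogen), 5.7 eV.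

Next we walk along the path itself. The path has a single stage, and its saddle point carries a single imaginary frequency of 156i cm-1. The optimised structure has an N4-C6 distance of 1.98 Å at the transition state. The forecast of 1.95 Å for N4-C6 is 0.03 Å shorter than the calculated value and counts as a hit. Next comes an N4-C6 distance of 1.66 Å at the product end of the path.

Now we need a scale for the bonds and for the charge. By bond order is meant the Wiberg bond order in the IAO basis, by charge the IAO charge, at B3LYP-D3(BJ)/ma-def2-SVP (with p functions on hydrogen). Between the two molecules, partner A has given up 0.34 e of charge at the transition state, and partner B has taken up 0.34 e of charge at the transition state. The saddle point has an N4-C6 bond order of 0.38 at the transition state and a C6-O2 bond order of 1.71. N4-C6 stands at 56% of its change in bond order. The blind forecast that the transition state would be central holds: the saddle point is central.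

That leaves the energies, and we write the ground rules on the board before any of them. Energies are given in electronic energy at ωB97M-V/def2-TZVP//B3LYP-D3(BJ)/ma-def2-SVP (with p functions on hydrogen) in a conductor-like polarizable continuum model of tetrahydrofuran, unless something else is named, and a barrier is counted from the separated molecules; the geometries were optimised in that medium too. For the two ends of the step, the calculation gives a reaction energy in electronic energy between the separate, relaxed molecules of the two sides at ωB97M-V/def2-TZVP//B3LYP-D3(BJ)/ma-def2-SVP (with p functions on hydrogen) in a conductor-like polarizable continuum model of tetrahydrofuran that comes to 1.6 kcal/mol. The climb comes out as a barrier in electronic energy above the separated molecules at ωB97M-V/def2-TZVP//B3LYP-D3(BJ)/ma-def2-SVP (with p functions on hydrogen) in a conductor-like polarizable continuum model of tetrahydrofuran that comes to 2.7 kcal/mol. The blind forecast of 11.0 kcal/mol for the barrier in electronic energy above the separated molecules at ωB97M-V/def2-TZVP//B3LYP-D3(BJ)/ma-def2-SVP (with p functions on hydrogen) in a conductor-like polarizable continuum model of tetrahydrofuran lies 8.3 kcal/mol over the calculated value.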